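Let me look at what is drawn. The step in front of me is `C[C:4](=[CH2:2])[C:7](F)=[CH2:6].FC[CH:9]=[O:5]>>C[C:4]1=[C:7](F)[CH2:6][O:5][C@H:9](CF)[CH2:2]1`. A methyl group sits on C4, next to the methylene end C2. A fluorine sits on C7, next to the methylene end C6. C4 and C7 are bonded to each other, so both substituents stand on the inner carbons of the four-carbon unit. In the other molecule, C9 is the aldehyde carbon. It carries a hydrogen and a fluoromethyl group, and it is double-bonded to O5.

The step drawn here, read from left to right, is a hetero-Diels-Alder reaction of a diene with a heterodienophile.

Now the bonds. C2-C9 forms. C6-O5 forms. C4-C7 rises to a double bond. C2-C4 drops to a single bond. C7-C6 drops to a single bond. C9-O5 drops to a single bond. The product holds a ring of six atoms: C2, C4, C7, C6, O5 and C9. The transition state in the calculation is endo, and its reacting atoms form a ring of six atoms.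

I write down what is open. How high is this saddle point? How far does that height move when I keep the structures and change the level? Where does the step end?

I fix my terms before I touch an energy. Unless the sentence names something else, read every energy as electronic energy at ωB97M-V/def2-TZVP on geometries from B3LYP-D3(BJ)/def2-SVP in the gas phase and every barrier as measured from the separated molecules.

On those terms, the step faces a 23.9 kcal/mol barrier above the separated molecules, in electronic energy at ωB97M-V/def2-TZVP//B3LYP-D3(BJ)/def2-SVP in the gas phase.

Now I hold the structures still and swap the level. Level after level on the same structures (the saddle point and the minima on both sides, from B3LYP-D3(BJ)/def2-SVP), the barrier in electronic energy above the separated molecules in the gas phase reads 16.7 kcal/mol at B3LYP-D3(BJ)/def2-SVP, 16.0 kcal/mol at B3LYP-D3(BJ)/6-31G(d), 19.4 kcal/mol at M06-2X/6-31G(d), 18.7 kcal/mol at PBE0-D3(BJ)/def2-TZVP and 23.9 kcal/mol at ωB97M-V/def2-TZVP.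

I take the level of the geometries as my reference and go through the others one at a time. Going from B3LYP-D3(BJ)/def2-SVP to B3LYP-D3(BJ)/6-31G(d)//B3LYP-D3(BJ)/def2-SVP, in electronic energy in the gas phase, moves the barrier, counted from the separated molecules, by 0.7 kcal/mol: the two values count as about the same. Next, going from B3LYP-D3(BJ)/def2-SVP to M06-2X/6-31G(d)//B3LYP-D3(BJ)/def2-SVP, in electronic energy in the gas phase, raises the barrier, counted from the separated molecules, by 2.7 kcal/mol. Then, going from B3LYP-D3(BJ)/def2-SVP to PBE0-D3(BJ)/def2-TZVP//B3LYP-D3(BJ)/def2-SVP, in electronic energy in the gas phase, raises the barrier, counted from the separated molecules, by 2.0 kcal/mol.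

That settles the saddle point for me. I turn to the far end of the path, the ring.

The step has a reaction energy that comes to -23.6 kcal/mol between the minima at the two ends of the path, in electronic energy at B3LYP-D3(BJ)/def2-SVP in the gas phase.

The path shows a reaction energy that comes to -24.7 kcal/mol between the minima at the two ends of the path, in electronic energy at ωB97M-V/def2-TZVP//B3LYP-D3(BJ)/def2-SVP in the gas phase.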